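The question asks which bonds change in `CC(=O)/[CH:5]=[N+:2](/C)[O-:8].FC(F)(F)[CH:7]=[CH2:6]>>CC(=O)[C@@H:5]1[N:2](C)[O:8][CH2:6][C@@H:7]1C(F)(F)F`, and what the computed barrier of this step says for a further step of its class.

As drawn, from left to right, this step is a 1,3-dipolar cycloaddition of a nitrone to an alkene.

In the nitrone, the reacting carbon C5 carries an acetyl group and one hydrogen and is double-bonded to N2. N2 carries a methyl group and a formal positive charge, and its other neighbour, O8, carries a formal negative charge. In the alkene, C7 carries the trifluoromethyl group and one hydrogen, and C6 is a methylene end. Two bonds form: C5-C7 joins the carbon bearing the acetyl group to the carbon bearing the trifluoromethyl group, and O8-C6 joins the oxygen to the methylene end. C5-N2 drops to a single bond, and C7-C6 drops to a single bond. The product is a five-membered ring running C5, N2, O8, C6, C7, with no formal charges, and C5 and C7 are stereocentres in it. At the saddle point the reacting atoms form a ring of five atoms; this transition state is exo, with the trifluoromethyl group as reference group, and s-trans at the carbonyl group on C5.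

The level is B3LYP-D3(BJ)/def2-SVP throughout, and the kind of energy is electronic; nothing was optimised in a solvent model: the gas-phase geometries are kept, and the energy in such a model is computed on them as they are; the zero of every barrier is the separated molecules.

This step's barrier stands at 8.9 kcal/mol in the gas phase and at 10.3 kcal/mol in a conductor-like polarizable continuum model of acetonitrile, and the shift is +1.4 kcal/mol.

Looking at all 489 counted steps of this class, the same change of medium shifts the barrier by +3.0 kcal/mol in the median, and by +1.6 kcal/mol to +4.4 kcal/mol in eight of ten; this step is one of the counted; it lies below that span.

Turning to a further step of this class, add 3.0 kcal/mol to the value in the gas phase, and the result estimates that step's barrier in the conductor-like model of acetonitrile; the margin on that is 1.4 kcal/mol, the span's greatest distance from the median; the margin speaks of the shift alone and leaves open whether the continuum model is right.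

On the present step 8.9 kcal/mol plus 3.0 kcal/mol comes out at 11.9 kcal/mol; computed in the conductor-like model of acetonitrile, the barrier is 10.3 kcal/mol, so that 1.6 kcal/mol lies between the two, outside the margin; without the 3.0 kcal/mol of the rule the gap is 1.4 kcal/mol, the smaller of the two: here the 3.0 kcal/mol takes the estimate further off.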